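Start with the groups at the reacting atoms of this step: `C[NH:2][CH:8](C)[CH2:6]O.[NH:5]=[CH2:4]>>C/[N:2]=[CH:8]/C.O[CH2:6][CH2:4][NH2:5]`. Steps of two public data sets, computed anew, with the same pattern of forming, breaking and order-changing bonds between the same elements make up its class. What sits on N2 in the amino alcohol `C[NH:2][CH:8](C)[CH2:6]O`? A methyl group, the hydrogen H2 and the carbon C8. And what does C8 carry? N2, a methyl group, one hydrogen and C6, which makes it a branched carbon right next to the nitrogen. C6 is a methylene carbon with a hydroxyl group on it. The partner is the bare imine `[CH2:4]=[NH:5]`: N5 bears one hydrogen, C4 bears two, and the two atoms share a double bond. Neither end of that double bond carries a carbon group.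

Which bonds have to change? Two things pass from the amino alcohol to the imine: the hydrogen H2, and the carbon C6 with its hydroxyl group. H2 leaves N2, so H2-N2 breaks and N5-H2 forms. C6 leaves C8, so C6-C8 breaks and C6-C4 forms, a new carbon-carbon bond. Two bonds form and two break. In the same step C8-N2 rises to a double bond and C4-N5 drops to a single bond. The hydroxyl group and both methyl groups stay on the atoms that bear them. At the saddle point the reacting atoms form a ring of six atoms: N2, H2, N5, C4, C6 and C8.

What is new in the products? `C/C=N/C` is an imine with a methyl group at each end of its new double bond, and `[NH2:5][CH2:4][CH2:6]O` is an amino alcohol whose N5 now bears two hydrogens and whose C4 now bears C6.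

On geometries from B3LYP-D3(BJ)/def2-SVP throughout: electronic energies in the gas phase, with barriers from the separated molecules. 71.3 kcal/mol at B3LYP/def2-SVP, 65.6 kcal/mol at B3LYP-D3(BJ)/def2-SVP: this step's barrier moves by -5.7 kcal/mol between the two. Among the 88 steps of its class computed alike the median move is -7.2 kcal/mol; between -8.4 kcal/mol and -5.7 kcal/mol lie eight of ten: this step lies at the upper edge of that span. What to allow for on a next step of this class computed alike: 1.5 kcal/mol around the barrier at B3LYP/def2-SVP with the class's median added, as in eight of ten or more of these steps. This step's own sum, 64.1 kcal/mol, misses its barrier at B3LYP-D3(BJ)/def2-SVP by 1.5 kcal/mol: within the allowance; with nothing added the two barriers lie 5.7 kcal/mol apart; this step is one of the 88 steps counted.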